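The two fluorines, the two hydroxyl groups and every bond stay put on both sides of this step: `Oc1cc(c(C(C)C)[cH:2][c:3]1[C:6](=[O:7])[N:5]1[CH2:4]c2c([CH2:1]1)c(ccc2F)F)O`. The step is a rotation around the bond from carbon to nitrogen in a tertiary amide. Carbonyl carbon C6 sits on ring carbon C3 of a benzene ring that carries the hydroxyl groups and an isopropyl group; C3 has C2, with its hydrogen, on one flank and a hydroxyl-bearing carbon on the other. N5 closes a five-membered ring with the methylene carbons C1 and C4, and that ring is fused to the fluorine-bearing benzene ring. The turning part is C6-N5: O7 and the aryl ring sit on its carbon, C1 and C4 on its nitrogen. Both energies and geometries stem from a neural network potential, OrbMol v2. The drawing makes C1 and C4 equivalent: the two ends differ only in how the rest is folded.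

Which methylene keeps O7 company at each end? How far does the amide bond stretch at the top, and does the nitrogen fold? Does the aryl ring take part? How tall is the climb, and where does the end lie?

Take the shape at the three points first. The side of O7 is held by C1 at the outset and by C4 at the finish. The dihedral angle O7-C6-N5-C1 passes from about -5° through 62° at the top to about 160°. At the top the torsion O7-C6-N5-C4 comes to -62°; it is about -160° at the outset and about 5° at the finish. At the top C1 and C4 straddle the carbonyl plane and lean toward O7. C6-N5 is 1.36 Å at the outset, 1.44 Å at the top and 1.36 Å at the finish. The angle sum at N5 moves from 356° through about 335° at the top to 356°. C6-O7 moves from 1.24 Å through 1.23 Å at the top to 1.24 Å. A turn about C3-C6 comes with the motion: the tilt about C3-C6, counted from flat, is about 30° at the outset, about 0° at the top and about 30° at the finish. Just one of the two paths over the top was computed.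

Now the energies. Values are gas-phase electronic energy, counted from the starting form. The path makes a climb of 11.3 kcal/mol to the saddle point. A single initial conformer lies behind the barrier. The end lies at 0.0 kcal/mol against the start, which counts as level. OrbMol v2 was fitted to ωB97M-V in def2-TZVPD.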